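The bonds to be made and broken can be read from `O=C(C(F)(F)F)[C:7](C(=O)C(F)(F)F)=[S+:6][O-:2].FC(F)(F)[C:3]#[CH:4]>>O=C(C(F)(F)F)[C:7]1(C(=O)C(F)(F)F)[S:6][O:2][CH:4]=[C:3]1C(F)(F)F`. C7-C3 forms and O2-C4 forms, and no bond breaks as drawn. C7-S6 drops to a single bond, and C3-C4 is drawn triple on the alkyne side and double on the product side. C7 carries two trifluoroacetyl groups, C3 carries the trifluoromethyl group and C4 carries the hydrogen. The drawn product holds a ring of five atoms: C7, S6, O2, C4 and C3. As drawn, from left to right, this step is a 1,3-dipolar cycloaddition of a sulfine (a thiocarbonyl oxide) to an alkyne.

How high is the saddle point between the two sides? And how far does its height depend on what is being counted, and with which method? A convention has to come first: the level is ωB97M-V/def2-TZVP//B3LYP-D3(BJ)/def2-SVP in the gas phase, the energies are given in electronic energy and a barrier is counted from the separated molecules, unless something else is named. For this step the calculation gives a 22.6 kcal/mol barrier at ωB97M-V/def2-TZVP//B3LYP-D3(BJ)/def2-SVP in the gas phase, in electronic energy, above the separated molecules.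

What becomes of that number when the kind of energy changes? Zero-point energy is the next term to enter, and with it the step has a 23.4 kcal/mol barrier at ωB97M-V/def2-TZVP//B3LYP-D3(BJ)/def2-SVP in the gas phase, in electronic energy with zero-point energy, above the separated molecules. The barrier, counted from the separated molecules, moves by 0.8 kcal/mol when electronic energy with zero-point energy takes the place of electronic energy at B3LYP-D3(BJ)/def2-SVP in the gas phase: the two values count as about the same.

And with enthalpy? Here the computed value is a 22.8 kcal/mol barrier at ωB97M-V/def2-TZVP//B3LYP-D3(BJ)/def2-SVP in the gas phase, in enthalpy, above the separated molecules. The barrier, counted from the separated molecules, moves by 0.2 kcal/mol when enthalpy takes the place of electronic energy at B3LYP-D3(BJ)/def2-SVP in the gas phase: the two values count as about the same.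

What about free energy? The same saddle point now carries a 37.2 kcal/mol barrier at ωB97M-V/def2-TZVP//B3LYP-D3(BJ)/def2-SVP in the gas phase, in free energy (harmonic, 1 atm), above the separated molecules. The barrier, counted from the separated molecules, rises by 14.6 kcal/mol when free energy (harmonic, 1 atm) takes the place of electronic energy at B3LYP-D3(BJ)/def2-SVP in the gas phase.

Does the treatment of the low modes matter? That choice brings a 37.6 kcal/mol barrier at ωB97M-V/def2-TZVP//B3LYP-D3(BJ)/def2-SVP in the gas phase, in free energy (low modes after Grimme, 1 atm), above the separated molecules.

One choice remains among the free energies. A standard state names the reference at which each species is counted: a fixed pressure for a gas, a fixed concentration for a dissolved species. With the harmonic treatment, the changed reference brings a 35.3 kcal/mol barrier at ωB97M-V/def2-TZVP//B3LYP-D3(BJ)/def2-SVP in the gas phase, in free energy (harmonic, 1 M), above the separated molecules. With the low modes treated as before, the calculation arrives at a 35.7 kcal/mol barrier at ωB97M-V/def2-TZVP//B3LYP-D3(BJ)/def2-SVP in the gas phase, in free energy (low modes after Grimme, 1 M), above the separated molecules.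

What happens if the structures stay as they are and only the method for the energy changes? Side by side, with the saddle point and the minima on both sides kept as optimised at B3LYP-D3(BJ)/def2-SVP, the barrier in electronic energy above the separated molecules in the gas phase comes to 10.5 kcal/mol at B3LYP-D3(BJ)/def2-SVP, 12.4 kcal/mol at M06-2X/6-31G(d), 16.4 kcal/mol at ωB97X-D/def2-SVP, 27.3 kcal/mol at ωB97X-D/def2-TZVP and 22.6 kcal/mol at ωB97M-V/def2-TZVP.

How does each of these stand against the method that made the geometries? Set against B3LYP-D3(BJ)/def2-SVP, M06-2X/6-31G(d)//B3LYP-D3(BJ)/def2-SVP raises the barrier, counted from the separated molecules, by 1.9 kcal/mol; both barriers are in electronic energy in the gas phase. Set against B3LYP-D3(BJ)/def2-SVP, ωB97X-D/def2-SVP//B3LYP-D3(BJ)/def2-SVP raises the barrier, counted from the separated molecules, by 5.9 kcal/mol; both barriers are in electronic energy in the gas phase. Set against B3LYP-D3(BJ)/def2-SVP, ωB97X-D/def2-TZVP//B3LYP-D3(BJ)/def2-SVP raises the barrier, counted from the separated molecules, by 16.8 kcal/mol; both barriers are in electronic energy in the gas phase.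

Where does the step lead, once the ring is closed? The step has a -54.6 kcal/mol reaction energy at ωB97M-V/def2-TZVP//B3LYP-D3(BJ)/def2-SVP in the gas phase, in electronic energy, between the minima at the two ends of the path. The step also has a -62.6 kcal/mol reaction energy at B3LYP-D3(BJ)/def2-SVP in the gas phase, in electronic energy, between the minima at the two ends of the path.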